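Which bonds have to change in `CC[S@@:8]([CH2:9][CH3:1])=[N:2]C(=O)COC(C)=O>>[CH2:1]=[CH2:9].CC[S:8][NH:2]C(=O)COC(C)=O`? H1-N2 has to form, while H1-C1 and C9-S8 have to break, C1-C9 rises to a double bond, and S8-N2 drops to a single bond. Carbons C1 and C9 make up one ethyl group on sulfur S8, and a second ethyl group on S8 stays in place. Nitrogen N2 carries a carbonyl group, which also stays where it is, and on the product side this nitrogen holds the former H1.

As drawn, from left to right, this step is a syn elimination of a sulfilimine over five centres, the nitrogen taking the beta hydrogen, giving an alkene and a sulfenamide.

A careful reader asks where any number comes from before trusting it. The saddle point and the minima on both sides were optimised at B3LYP-D3(BJ)/def2-SVP, and each further level is a single point on those geometries. Three questions stand open. How high is the barrier at the geometry's own level? What do the other levels give for this saddle point? And how far does each of them stand from the geometry's own level?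

A barrier means nothing until its zero and its level are stated. Unless something else is named, barriers are counted from the reactant at its lowest located minimum and given in electronic energy, in the gas phase, at B3LYP-D3(BJ)/def2-SVP. For this step the calculation arrives at a 25.3 kcal/mol barrier in electronic energy above the reactant at its lowest located minimum at B3LYP-D3(BJ)/def2-SVP in the gas phase.

One level leaves the second question open. With the basis set changed and the functional kept, the calculation on the same geometries yields a 30.2 kcal/mol barrier in electronic energy above the reactant at its lowest located minimum at B3LYP-D3(BJ)/def2-TZVP//B3LYP-D3(BJ)/def2-SVP in the gas phase. A different functional with another basis set brings a 32.8 kcal/mol barrier in electronic energy above the reactant at its lowest located minimum at ωB97X-D/6-311+G(d,p)//B3LYP-D3(BJ)/def2-SVP in the gas phase. That functional, paired with the basis set of the previous single point, comes out at a 35.6 kcal/mol barrier in electronic energy above the reactant at its lowest located minimum at ωB97X-D/def2-TZVP//B3LYP-D3(BJ)/def2-SVP in the gas phase.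

A barrier leaves unsaid how the two sides of the equation stand to each other, and that needs a count of its own. For the alkene and the sulfenamide against the reactant, the calculation returns a reaction energy that comes to 1.4 kcal/mol in electronic energy between the separate, relaxed molecules of the two sides at B3LYP-D3(BJ)/def2-SVP in the gas phase. The first single point carries a reaction energy that comes to 4.3 kcal/mol in electronic energy between the separate, relaxed molecules of the two sides at B3LYP-D3(BJ)/def2-TZVP//B3LYP-D3(BJ)/def2-SVP in the gas phase. The next one has a reaction energy that comes to 1.4 kcal/mol in electronic energy between the separate, relaxed molecules of the two sides at ωB97X-D/6-311+G(d,p)//B3LYP-D3(BJ)/def2-SVP in the gas phase. The last one has a reaction energy that comes to 5.2 kcal/mol in electronic energy between the separate, relaxed molecules of the two sides at ωB97X-D/def2-TZVP//B3LYP-D3(BJ)/def2-SVP in the gas phase.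

That leaves the third question, and the barriers are what it asks about. Taking the levels in the same order again, the first answer is this. With B3LYP-D3(BJ)/def2-SVP as the reference, B3LYP-D3(BJ)/def2-TZVP//B3LYP-D3(BJ)/def2-SVP gives a barrier, counted from the reactant at its lowest located minimum, that is 4.9 kcal/mol higher, in electronic energy in the gas phase. Next, with B3LYP-D3(BJ)/def2-SVP as the reference, ωB97X-D/6-311+G(d,p)//B3LYP-D3(BJ)/def2-SVP gives a barrier, counted from the reactant at its lowest located minimum, that is 7.5 kcal/mol higher, in electronic energy in the gas phase. Finally, with B3LYP-D3(BJ)/def2-SVP as the reference, ωB97X-D/def2-TZVP//B3LYP-D3(BJ)/def2-SVP gives a barrier, counted from the reactant at its lowest located minimum, that is 10.3 kcal/mol higher, in electronic energy in the gas phase.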